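`C[CH:1]=[O:9].N[NH:5][CH3:3]`

A methyl group and one hydrogen sit on the carbonyl carbon C1 of acetaldehyde, and a methyl group, one hydrogen and a terminal amino group sit on the inner nitrogen N5 of methylhydrazine: `C[CH:1]=[O:9].N[NH:5][CH3:3]>>C[C@H:1]([O:9][CH3:3])[NH:5]N`. The whole drawing is a single step. Steps of two public data sets, computed anew, with the same pattern of forming, breaking and order-changing bonds between the same elements make up its class.

O9 is bonded to C1 alone, through the double bond. C3 is the methyl carbon on N5 and carries three hydrogens of its own. The terminal amino nitrogen is bonded to N5 on both sides of the arrow, and its two hydrogens stay on it. Neither reactant has a ring, and no atom in the drawing carries a formal charge.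

Now the changes, as drawn. N5-C1 forms, and this joins the two molecules. C3-N5 breaks. C3-O9 forms, and the methyl group, taken as a unit, ends up on O9 in place of N5. C1-O9 drops to a single bond. No hydrogen changes place anywhere in the step: the one on C1, the one on N5 and the three on C3 all stay where they are drawn. At the saddle point the reacting atoms form a ring of four atoms: C1, O9, C3 and N5.

The product is one open-chain molecule. C1 now bears the methyl group, its hydrogen, a methoxy oxygen and the nitrogen N5, four different groups, and it is drawn as a stereocentre of one configuration. N5 keeps its hydrogen and the amino group.

Barriers from the separated molecules, in electronic energy, in the gas phase, on geometries optimised at B3LYP-D3(BJ)/def2-SVP. From B3LYP/def2-SVP to B3LYP-D3(BJ)/def2-SVP this step's barrier goes from 63.8 kcal/mol to 58.7 kcal/mol: by -5.1 kcal/mol. That move has a median of -5.4 kcal/mol in its class (121 steps computed alike) and runs from -7.3 kcal/mol to -4.1 kcal/mol in eight of ten: this step lies inside that span. A next step of this class computed alike: its barrier at B3LYP/def2-SVP plus the class's median, give or take 1.9 kcal/mol, is what to expect at B3LYP-D3(BJ)/def2-SVP: it held in eight of ten or more of these steps. For this step the sum is 58.4 kcal/mol and the barrier at B3LYP-D3(BJ)/def2-SVP 58.7 kcal/mol: 0.3 kcal/mol apart, within the allowance; with nothing added the two barriers lie 5.1 kcal/mol apart; this step is one of the 121 steps counted.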